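Trace the step `Clc1cccc([N+:6]([CH-:5][CH:2]=[CH2:7])=[CH2:8])c1>>Clc1cccc([N:6]2[CH:5]=[CH:2][CH2:7][CH2:8]2)c1` along its path, and state where its transition state lies and how high it stands.

One bond has to be made: C8-C7, between the methylene end on N6 and the terminal carbon of the vinyl group on C5. No bond has to be broken outright. Around the new bond the drawing shifts: N6-C8 drops to a single bond, C2-C7 drops to a single bond, and C5-C2 rises to a double bond.

In the reactant, N6 carries the chlorophenyl ring, C5 and C8, with a double bond to C8 and a formal positive charge. C5 carries a formal negative charge and the vinyl group, in which C2 is double-bonded to C7. The product carries neither formal charge. The product as drawn holds a five-membered ring. Its members are N6, C5, C2, C7 and C8, and the chlorophenyl ring stays on N6 on both sides of the arrow.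

As drawn, from left to right, this step is a 1,5-electrocyclisation of a C-vinyl azomethine ylide.

Bond orders are Wiberg bond orders in the IAO basis. The level is B3LYP-D3(BJ)/def2-SVP in the gas phase and the energies are given in electronic energy, unless something else is named; a barrier is counted from the minimum at the reactant end of the path.

The bond to watch is C8-C7, the one that forms. 1% into the stretch of the path in which the bonds change, the electronic energy at B3LYP-D3(BJ)/def2-SVP in the gas phase stands at 4.5 kcal/mol above the minimum at the reactant end of the path; C8-C7 is 2.83 Å long (bond order 0.23).

Where does the transition state lie? The transition state lies at 34% of the stretch of the path in which the bonds change.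

How high does it stand? The calculation puts the climb at a barrier of 8.6 kcal/mol in electronic energy above the minimum at the reactant end of the path at B3LYP-D3(BJ)/def2-SVP in the gas phase. Beside it stands a barrier of 7.9 kcal/mol in electronic energy above the minimum at the reactant end of the path at ωB97M-V/def2-TZVP//B3LYP-D3(BJ)/def2-SVP in the gas phase.

How far has the bond change come at that saddle point? Judged by how far the bond change has come at the transition state, 31% (under 40% early, over 60% late), the transition state is early; the per cent of the stretch says where it lies on the way, which is another measure. The path has a single stage.

At which point of the stretch is the change in C8-C7 midway? C8-C7 reaches half of its change at 48% of the stretch of the path in which the bonds change.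

The atoms to look at next are again C8 and C7, where the new bond closes. 51% into the stretch of the path in which the bonds change, the electronic energy at B3LYP-D3(BJ)/def2-SVP in the gas phase stands at 5.9 kcal/mol above the minimum at the reactant end of the path; C8-C7 is 2.31 Å long (bond order 0.62).

At 51% of that stretch the path is not yet at its end: the energy there lies 49.9 kcal/mol above the minimum at the product end of the path. The calculation gives a -44.0 kcal/mol reaction energy in electronic energy between the minima at the two ends of the path at B3LYP-D3(BJ)/def2-SVP in the gas phase.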